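Let us start with the ring that closes in `[CH2:7]=[S+:2][O-:6].OC[C:4]#[CH:8]>>OC[C:4]1=[CH:8][CH2:7][S:2][O:6]1`. Five reacting atoms make it up: C7, S2, O6, C4 and C8. On the left of the arrow we have `[CH2:7]=[S+:2][O-:6]`, with C7 doubly bonded to S2 and O6 on S2, and beside it the alkyne `[CH:8]#[C:4]CO`, with C4 and C8 joined by a triple bond. Going round the drawing, we see two new bonds: C7-C8 forms at one end and O6-C4 forms at the other. C7-S2 drops to a single bond, and the product `OC[C:4]1=[CH:8][CH2:7][S:2][O:6]1` carries a ring of five atoms with a double bond between C4 and C8.

Now we make one change. The hydroxymethyl group on C4 goes and a trifluoromethyl group takes its place. That gives the alkyne `C#CC(F)(F)F` and the reaction `[CH2:7]=[S+:2][O-:6].FC(F)(F)[C:4]#[CH:8]>>FC(F)(F)[C:4]1=[CH:8][CH2:7][S:2][O:6]1`. The group sits directly on a reacting atom: C4 belongs to the new bond O6-C4, and its neighbour C8 belongs to the new bond C7-C8. We write our questions beside the drawing. How high is the barrier in each member? Does the change at C4 reach only the bond at C4, or C7-C8 as well? How evenly do the two bonds change?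

Energies come next, and we need a convention for them: unless something else is named, barriers are counted from the separated molecules and given in electronic energy, in the gas phase, at ωB97M-V/def2-TZVP//B3LYP-D3(BJ)/def2-SVP. For our pair, going from the trifluoromethyl member to the hydroxymethyl member lowers the barrier in electronic energy above the separated molecules at ωB97M-V/def2-TZVP//B3LYP-D3(BJ)/def2-SVP in the gas phase by 3.4 kcal/mol, from 19.9 kcal/mol to 16.5 kcal/mol.

Now we go to the saddle point of each member and stay for the moment at C4, the carbon that carries the group. O6-C4 at the transition state of the trifluoromethyl member, 2.19 Å, is shorter than that bond at the transition state of the hydroxymethyl member, 2.78 Å. We move one atom along the ring to the other new bond. C7-C8 at the transition state of the hydroxymethyl member, 1.98 Å, is shorter than that bond at the transition state of the trifluoromethyl member, 2.21 Å.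

How far have the two bonds come between them? For that we need bond orders, and bond orders are Wiberg bond orders in the IAO basis, at B3LYP-D3(BJ)/def2-SVP. The mean share of their change in bond order that the two forming bonds have made at the transition state of the trifluoromethyl member, 29%, and that at the transition state of the hydroxymethyl member, 30%, are about the same. As for the place of the saddle points on the path, the transition state is early in both members.

How evenly do the two bonds change? The synchronicity at the transition state of the trifluoromethyl member, 0.84, is larger than that at the transition state of the hydroxymethyl member, 0.50. Looking at the hydroxymethyl member alone, at the transition state of the hydroxymethyl member, O6-C4 is less advanced than C7-C8.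

Where does the step end? Both products carry the same kind of ring, and we put the two reaction energies side by side. The reaction energy in electronic energy between the separate, relaxed molecules of the two sides at ωB97M-V/def2-TZVP//B3LYP-D3(BJ)/def2-SVP in the gas phase for the hydroxymethyl member, -54.7 kcal/mol, is higher than that for the trifluoromethyl member, -56.5 kcal/mol.

Another pair of barriers belongs on the board beside our pair: the barrier in electronic energy above the separated molecules at B3LYP-D3(BJ)/def2-SVP in the gas phase for the trifluoromethyl member, 10.3 kcal/mol, is higher than that for the hydroxymethyl member, 2.8 kcal/mol.

Does the O6-C4 distance at the transition state go along with the barrier in this pair?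

In this pair the lower barrier in electronic energy above the separated molecules at ωB97M-V/def2-TZVP//B3LYP-D3(BJ)/def2-SVP in the gas phase goes with the longer O6-C4 distance at the transition state.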